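A: Here is the step: `CO[C@H]1[C@H](O)CCC[C:5]1=[O:6].[FeH2:1]<-1<-2(<-[C-]#[O+])<-[P:7](c3ccccc3)(c3ccccc3)CC[NH:8]1CC[P:2]2(c1ccccc1)c1ccccc1>>CO[C@H]1[C@H](O)CCC[C@@H:5]1[O-:6].[FeH+:1]<-1<-2(<-[C-]#[O+])<-[P:2](c3ccccc3)(CC[NH:8]2CC[P:7]1(c1ccccc1)c1ccccc1)c1ccccc1`. Take the drawing from its methyl end. That methyl sits on an oxygen, and the oxygen sits on a ring carbon of a cyclohexanone, the neighbour of C5. The next ring carbon carries a hydroxy group, and a chain of methylene groups leads on around the ring and back to C5, the ketone carbon that holds O6.

B: The source of geometries and energies is OrbMol v2 (a neural network potential).

A: Now the other partner. Phenyl rings sit on P2 and on P7, and ethylene chains link both phosphorus atoms to N8, which carries H8. All three of these atoms sit on the iron. What does the metal hold in all?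

B: In the starting complex Fe1 carries carbon monoxide and an amine pincer with two diphenylphosphino arms. H1a and H1b sit directly on Fe1 as well.

A: What kind of step is this?

B: The step is a hydride transfer from iron to a carbonyl carbon, which gives an ion pair.

A: Which bonds change?

B: As the drawing has it, C5-H1b forms while Fe1-H1b breaks.

A: Do the partners begin apart?

B: The two molecules form one complex at the start.

A: And what becomes of H8?

B: H8 stays on N8, and at the end it holds O6 in an ion pair, and its own move was not followed.

A: Which spin state was used?

B: All three points were computed with paired spins, as a singlet.

A: What about the shape in the starting form and in the final form?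

B: No bond lengths are given for the start and the end, as too few were checked.

A: And at the top of the barrier, how far has H1b travelled?

B: At the top of the barrier C5-H1b is 1.74 Å, while Fe1-H1b is 1.65 Å at the top of the barrier.

A: What about the ketone and its contact with H8?

B: O6-C5 is 1.24 Å at the top of the barrier, and O6···H8 comes to 1.96 Å at the top of the barrier. N8-H8 reads 1.03 Å at the top of the barrier.

A: And the remaining bonds at the iron?

B: Fe1-H1a is 1.54 Å at the top of the barrier, and Fe1-N8 is 2.07 Å at the top of the barrier. Fe1-P7 reads 2.19 Å at the top of the barrier, and Fe1-P2 is 2.18 Å at the top of the barrier.

A: Does H1b leave the iron entirely in the final form?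

B: At the end H1b still bridges to Fe1, a contact that is not drawn.

A: Now the energies. How were they obtained?

B: OrbMol v2 imitates ωB97M-V/def2-TZVPD; a small network trained at that level on similar steps corrected its electronic energies. Zero-point energy is missing from the electronic energies, while a hydrogen moves in this step.

A: And the reference point?

B: The zero is the starting form, with gas-phase electronic energy. The step faces a 7.0 kcal/mol barrier. Just one starting arrangement and conformer of the partners was followed.

A: How do the two ends compare?

B: The end minus the start comes to -0.4 kcal/mol, and the two count as level.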